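`N#Cc1cccc(C[N+:7]([B-:3](F)(F)[CH2:9][CH:1]=[CH2:2])=[CH2:4])c1`

Take nothing but the drawing to begin with. On the left, B3 carries two fluorines and an allyl group, attached through C9, with C1 next along and C2 at the vinyl end. B3 is also bonded to N7, and the two bear formal charges, negative on B3 and positive on N7. N7 holds a benzyl group whose ring has a cyano group at the meta position, and it is double-bonded to the methylene carbon C4. As drawn, the step reads `N#Cc1cccc(C[N+:7]([B-:3](F)(F)[CH2:9][CH:1]=[CH2:2])=[CH2:4])c1>>N#Cc1cccc(C[N:7]([B:3](F)F)[CH2:4][CH2:2][CH:1]=[CH2:9])c1`. As drawn, from left to right, this step is a transfer of the allyl group from boron to the imine carbon within the adduct of an allylborane with an imine, over a ring of six, giving an aminoborane.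

What does a comparison of the two sides demand? C2-C4 forms and C9-B3 breaks. C2-C1 drops to a single bond, C1-C9 rises to a double bond, and N7-C4 drops to a single bond. On the right, N7 holds B3, now with its two fluorines alone, along with the benzyl group and C4, and the chain runs from C4 through C2 and C1 to C9, the new vinyl end. The formal charges on B3 and N7 are gone. The ring of six is made up of C2, C1, C9, B3, N7 and C4. A drawing gives connections and nothing else: it holds no distance and no energy, and those have to be asked for.

Bond orders are Wiberg bond orders in the IAO basis. From here on, the setting, unless another is named: electronic energy, B3LYP-D3(BJ)/def2-SVP, the gas phase, with a barrier measured from the minimum at the reactant end of the path.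

Where along the path does the transition state actually lie? The transition state lies at 38% of the stretch of the path in which the bonds change. What separates C2 from C4 there, and C9 from B3? The point at 38% of the stretch of the path in which the bonds change has an electronic energy at B3LYP-D3(BJ)/def2-SVP in the gas phase of 4.8 kcal/mol above the minimum at the reactant end of the path, with 2.10 Å for C2-C4 (bond order 0.44), 1.80 Å for C9-B3 (0.60). And how high is the climb, really? The calculation has a barrier of 4.8 kcal/mol at B3LYP-D3(BJ)/def2-SVP in the gas phase, in electronic energy, above the minimum at the reactant end of the path. Beside it stands a barrier of 7.4 kcal/mol at ωB97M-V/def2-TZVP//B3LYP-D3(BJ)/def2-SVP in the gas phase, in electronic energy, above the minimum at the reactant end of the path.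

Is this saddle point early or late, judged by bond order? At the transition state the two forming and breaking bonds stand, on average, at 35% of their change in bond order; under 40% counts as early and over 60% as late, so it is early; the per cent of the stretch measures something else, the place on the way. The path has a single stage. The ring of six reacting atoms is a chair at the transition state.

What do C2-C4 and C9-B3 look like at a point past the saddle? The point at 75% of the stretch of the path in which the bonds change has an electronic energy at B3LYP-D3(BJ)/def2-SVP in the gas phase of 11.6 kcal/mol below the minimum at the reactant end of the path, with 1.61 Å for C2-C4 (bond order 0.92), 2.19 Å for C9-B3 (0.19). The point at 75% of that stretch is not the path's end: its energy stands 13.1 kcal/mol above the minimum at the product end of the path. The step carries a -24.7 kcal/mol reaction energy at B3LYP-D3(BJ)/def2-SVP in the gas phase, in electronic energy, between the minima at the two ends of the path.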